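`CC(=O)[C:4]#[N+:5][O-:8].CC(C)(Br)[CH:2]=[O:7]`

The bonds to make and break all lie among the labelled atoms C4, N5, O8, C2 and O7 in `CC(=O)[C:4]#[N+:5][O-:8].CC(C)(Br)[CH:2]=[O:7]>>CC(=O)[C:4]1=[N:5][O:8][C@H:2](C(C)(C)Br)[O:7]1`. As drawn, from left to right, this step is a 1,3-dipolar cycloaddition of a nitrile oxide to a carbonyl group.

The nitrile oxide has an acetyl group on C4, and C4 is triple-bonded to N5, with a positive formal charge on N5 and a negative one on O8. The aldehyde carries on C2 one hydrogen and a carbon that holds a bromine atom and two methyl groups. Two new bonds join these partners: C4-O7 forms between the nitrile oxide carbon and the aldehyde oxygen, and O8-C2 forms between the nitrile oxide oxygen and the aldehyde carbon. No atom leaves either molecule. One bond of the carbon-nitrogen triple bond is gone, leaving a double bond in the product, and O7-C2 drops to a single bond. The product is one molecule with a five-membered ring of two oxygens, one nitrogen and two carbons, and it has no formal charges. C2 now has both O7 and O8 on it and is drawn with one defined configuration.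

The geometries come from B3LYP-D3(BJ)/def2-SVP and stay the same at both levels; electronic energies in the gas phase are used throughout; each reaction energy is taken between the separate, relaxed molecules of the two sides. From M06-2X/def2-TZVP to ωB97M-V/def2-TZVP this step's reaction energy goes from -40.2 kcal/mol to -41.8 kcal/mol: a shift of -1.6 kcal/mol. Within the class, over 73 counted steps, the median shift is -2.1 kcal/mol, with eight of ten between -2.7 kcal/mol and -1.2 kcal/mol; this step, one of those counted, lies inside that span. On a further step of the class, its reaction energy at M06-2X/def2-TZVP less 2.1 kcal/mol stands for the one at ωB97M-V/def2-TZVP, allowing 0.9 kcal/mol, that span's farthest reach from its median; what the margin covers is the shift's spread among the counted steps, not the error of either level. This step by the rule: -40.2 kcal/mol less 2.1 kcal/mol comes to -42.3 kcal/mol, where ωB97M-V/def2-TZVP gives -41.8 kcal/mol; the difference, 0.5 kcal/mol, is inside the margin.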